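For the step `C[O:5][C:6](=[O:2])[C:8](=O)NN>>[O+:2]#[C-:6].C[O:5][C:8](=O)NN`, how high is the barrier, and how far does that number differ from one level of theory to another?

The answer starts from the structures as drawn. C6 is a carbonyl carbon: it carries O2 by a double bond, the methoxy oxygen O5 by a single bond, and C8 as its third neighbour. C8 is a second carbonyl carbon, and its remaining substituent is a nitrogen that bears a further nitrogen. In the product `C[O:5][C:8](=O)NN`, O5 is bonded to C8, and C6 has left with O2 as carbon monoxide, `[C-:6]#[O+:2]`. Reading the two sides against each other, C8-O5 forms, while C8-C6 and C6-O5 break. C6-O2 is drawn double in the reactant and triple in carbon monoxide. The methyl group on O5 and the two nitrogens take no part in these bond changes.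

The saddle point and the minima on both sides were optimised at B3LYP-D3(BJ)/def2-SVP in gas phase. In the optimised saddle point, three of the four labelled atoms form a ring, and a bond that changes lies outside it. Every other level in this answer is a single point on those structures.

Two questions are open. What does going to B3LYP/def2-SVP do to the barrier? What does going to ωB97M-V/def2-TZVP do to it?

Unless something else is named, an energy here is an electronic energy at B3LYP-D3(BJ)/def2-SVP in the gas phase, and a barrier is counted from the minimum at the reactant end of the path. The shifts come first, each counted from the level of the optimisation. For the first single point, set against B3LYP-D3(BJ)/def2-SVP, B3LYP/def2-SVP//B3LYP-D3(BJ)/def2-SVP moves the barrier, counted from the minimum at the reactant end of the path, by 0.0 kcal/mol, which counts as about the same, both in electronic energy in the gas phase. For the second, set against B3LYP-D3(BJ)/def2-SVP, ωB97M-V/def2-TZVP//B3LYP-D3(BJ)/def2-SVP lowers the barrier, counted from the minimum at the reactant end of the path, by 1.8 kcal/mol, both in electronic energy in the gas phase.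

Now the barriers themselves, in the same order of levels. In the calculation, keeping the structures of the saddle point and of the minima on both sides as B3LYP-D3(BJ)/def2-SVP gave them, the barrier in electronic energy above the minimum at the reactant end of the path in the gas phase is 65.5 kcal/mol at B3LYP-D3(BJ)/def2-SVP, 65.4 kcal/mol at B3LYP/def2-SVP and 63.7 kcal/mol at ωB97M-V/def2-TZVP.

The remaining question concerns the two ends of the path, from `COC(=O)C(=O)NN` to the pair of products. The level of the optimisation puts the step at a reaction energy in electronic energy between the minima at the two ends of the path at B3LYP-D3(BJ)/def2-SVP in the gas phase that comes to 5.6 kcal/mol. The first single point gives a reaction energy in electronic energy between the minima at the two ends of the path at B3LYP/def2-SVP//B3LYP-D3(BJ)/def2-SVP in the gas phase that comes to 4.4 kcal/mol. The second gives a reaction energy in electronic energy between the minima at the two ends of the path at ωB97M-V/def2-TZVP//B3LYP-D3(BJ)/def2-SVP in the gas phase that comes to -1.9 kcal/mol.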